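`C/[CH:6]=[CH:5]/[CH:1]=[CH:7]/Cl.CC(C)OC[CH:8]=[O:2]`

Six atoms form the ring in which the bonds change: C6, C5, C1, C7, O2 and C8. The step, with those labels: `C/[CH:6]=[CH:5]/[CH:1]=[CH:7]/Cl.CC(C)OC[CH:8]=[O:2]>>CC(C)OC[C@H:8]1[C@@H:6](C)[CH:5]=[CH:1][C@@H:7](Cl)[O:2]1`. The step drawn here, read from left to right, is a hetero-Diels-Alder reaction of a diene with a heterodienophile.

Reading the drawing: C6 carries the methyl group, C7 the chlorine and C8 the isopropoxymethyl chain, while O2 is the aldehyde oxygen. C6-C8 and C7-O2 are the two new bonds. C5-C1 rises to a double bond. C6-C5 drops to a single bond, C1-C7 drops to a single bond, and C8-O2 drops to a single bond. The transition state here is endo.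

Open points for later me: how high is this saddle point? From which starting point is that height counted? What does it come to at other levels on the same geometries? What does the medium do to it? The saddle point is the same one in everything below; only the way of quoting it changes.

For energies, the convention of these notes: what follows is electronic energy at ωB97M-V/def2-TZVP on geometries from B3LYP-D3(BJ)/def2-SVP in the gas phase, with each barrier counted from the separated molecules, wherever nothing else is named. The step then carries a 22.6 kcal/mol barrier at ωB97M-V/def2-TZVP//B3LYP-D3(BJ)/def2-SVP in the gas phase, in electronic energy, above the separated molecules.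

Now start the count at the complex of the two partners. That zero gives a 26.3 kcal/mol barrier at ωB97M-V/def2-TZVP//B3LYP-D3(BJ)/def2-SVP in the gas phase, in electronic energy, above the complex of the two partners. How far apart do the two zeros lie on the level of the geometries? Counted from the complex of the two partners the barrier in electronic energy at B3LYP-D3(BJ)/def2-SVP in the gas phase is 6.2 kcal/mol higher than counted from the separated molecules. Keep basis-set superposition in mind: with a double-zeta basis, partners that sit close use each other's basis functions, so the complex and the saddle point both come out a few kcal/mol too low relative to the separated molecules.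

Next question: what do other levels give on the same structures? Side by side, the barrier in electronic energy above the separated molecules in the gas phase, always with the saddle point and the minima on both sides as optimised at B3LYP-D3(BJ)/def2-SVP, comes to 17.6 kcal/mol at B3LYP-D3(BJ)/def2-SVP, 23.1 kcal/mol at M06-2X/def2-TZVP, 23.1 kcal/mol at ωB97X-D/6-311+G(d,p), 20.9 kcal/mol at ωB97X-D/def2-SVP and 22.6 kcal/mol at ωB97M-V/def2-TZVP. Now each shift against the level of the geometries. Going from B3LYP-D3(BJ)/def2-SVP to M06-2X/def2-TZVP//B3LYP-D3(BJ)/def2-SVP, in electronic energy in the gas phase, raises the barrier, counted from the separated molecules, by 5.5 kcal/mol. Next, going from B3LYP-D3(BJ)/def2-SVP to ωB97X-D/6-311+G(d,p)//B3LYP-D3(BJ)/def2-SVP, in electronic energy in the gas phase, raises the barrier, counted from the separated molecules, by 5.5 kcal/mol. Then, going from B3LYP-D3(BJ)/def2-SVP to ωB97X-D/def2-SVP//B3LYP-D3(BJ)/def2-SVP, in electronic energy in the gas phase, raises the barrier, counted from the separated molecules, by 3.3 kcal/mol.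

Last comes the medium, one solvent at a time. Going from the gas phase to a conductor-like polarizable continuum model of toluene at B3LYP-D3(BJ)/def2-SVP, in electronic energy, raises the barrier, counted from the separated molecules, by 1.1 kcal/mol, and going from the gas phase to the SMD (solvation model based on density) continuum model of toluene at B3LYP-D3(BJ)/def2-SVP, in electronic energy, raises the barrier, counted from the separated molecules, by 1.7 kcal/mol. For a second solvent, going from the gas phase to a conductor-like polarizable continuum model of acetonitrile at B3LYP-D3(BJ)/def2-SVP, in electronic energy, raises the barrier, counted from the separated molecules, by 2.0 kcal/mol, and going from the gas phase to the SMD (solvation model based on density) continuum model of acetonitrile at B3LYP-D3(BJ)/def2-SVP, in electronic energy, raises the barrier, counted from the separated molecules, by 2.3 kcal/mol.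

Where does the step lead? It ends at `CC(C)OC[C@@H]1O[C@H](Cl)C=C[C@@H]1C`, a six-membered ring with one oxygen in it. The step has a reaction energy of -24.2 kcal/mol at B3LYP-D3(BJ)/def2-SVP in the gas phase, in electronic energy, between the minima at the two ends of the path. It also has a reaction energy of -26.1 kcal/mol at ωB97M-V/def2-TZVP//B3LYP-D3(BJ)/def2-SVP in the gas phase, in electronic energy, between the minima at the two ends of the path.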